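`O=CC[C:2](=[O:8])[CH2:6][SiH3:4]>>O=CC[C:2]([O:8][SiH3:4])=[CH2:6]`

`COC(=O)CC[C:2](=[O:8])[CH2:6][SiH3:4]>>COC(=O)CC[C:2]([O:8][SiH3:4])=[CH2:6]`

One class holds both reactions shown: taken from left to right as drawn, either one is a 1,3-shift of a silyl group from carbon to oxygen.

One change separates the two structures: the formyl member has a formyl group where the (methoxycarbonyl)methyl member has a (methoxycarbonyl)methyl group. On the left-hand side of each reaction stands a ketone: C2 has a double bond to O8 and a single bond to the methylene carbon C6, and C6 carries the silyl group through Si4. On the right-hand side, the silyl group is on O8 and C6 is a terminal methylene carbon, doubly bonded to C2. Bond changes, the same for both members: Si4-O8 forms, Si4-C6 breaks, C6-C2 rises to a double bond and C2-O8 drops to a single bond. Note to self on the varied group: it is on no reacting atom, on either side. C2 also bears an unlabelled methylene carbon, and the varied group hangs from that carbon, in the same place on the left-hand and right-hand sides. That methylene carbon is next to C2; the varied group is one atom further off and bonded to no atom whose bonds change.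

A difference of 1.0 kcal/mol or less is too close to call; above that, the lower reaction energy is the more negative or less positive one; reactants and products keep their gas-phase structures, and the solvent model is applied to these in a single-point calculation; right-hand side less left-hand side, taken between the reactant and the product, each at its lowest located minimum: that is either member's reaction energy; neither the kind of energy nor the level changes: each number is an electronic reaction energy at B3LYP-D3(BJ)/def2-SVP.

In the gas phase the formyl member shows a reaction energy of -5.8 kcal/mol, the (methoxycarbonyl)methyl member one of -3.9 kcal/mol: the formyl member is lower in reaction energy by 1.9 kcal/mol.

For the reaction energy in a conductor-like polarizable continuum model of acetonitrile the calculation returns -4.4 kcal/mol for the formyl member and -1.8 kcal/mol for the (methoxycarbonyl)methyl member; the formyl member's reaction energy is the lower of the two, by 2.6 kcal/mol.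

Run the (methoxycarbonyl)methyl member's reaction forwards and the formyl member's backwards, on paper: the energy of that exchange is the (methoxycarbonyl)methyl member's reaction energy less the formyl member's.

The formyl member's reaction energy shifts by +1.4 kcal/mol between the gas phase and the conductor-like model of acetonitrile; the (methoxycarbonyl)methyl member's shifts by +2.1 kcal/mol; with its sign, the difference is +1.9 kcal/mol before and +2.6 kcal/mol after the change, 0.7 kcal/mol apart.

For 196 pairs from 185 reactions of the class, a reaction energy shifts by 1.9 kcal/mol in the median, a difference by 0.4 kcal/mol (sizes only); eight in ten differences change by 0.7 kcal/mol at most; for the 145 pairs that can be ranked in the gas phase, the ranking in the conductor-like model of acetonitrile is the same in 135, reversed in none and too close to call in 10; this pair was itself counted.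

On a further pair from this class, take the difference as it stands in the gas phase and use that value in the conductor-like model of acetonitrile: eight pairs out of ten stay within 0.7 kcal/mol; the lower member stays the lower in 135 of 145 pairs that can be ranked; single reaction energies are shifted at least twice as much, 1.9 kcal/mol against 0.4 kcal/mol in the median; the 0.7 kcal/mol reflects how the differences scatter, not how accurate the continuum model is.

The rule, applied to this pair, misses by 0.7 kcal/mol, within the 0.7 kcal/mol allowed; the ranking is the same both times: the formyl member lies lower in the gas phase and in the conductor-like model of acetonitrile.

How often such an estimate holds was counted on some computed cases of the class; for further cases it may hold less often.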